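`N#C[C:5]#[N+:2][O-:8].O=C1C=CC(=O)[CH:4]=[C:7]1Br`

Two bonds have to be made: C5-C4 forms and O8-C7 forms. Nothing is broken outright. In the drawn structures the triple bond C5-N2 drops to a double bond, and the double bond C4-C7 drops to a single bond.

Who brings which atom? C5, N2 and O8 stand in a row in `N#C[C:5]#[N+:2][O-:8]`, where C5 also carries a cyano group, N2 a formal positive charge and O8 a formal negative one. C4 and C7 are neighbours in the six-membered ring of `O=C1C=CC(=O)[CH:4]=[C:7]1Br`; C7 bears the bromine, C4 a hydrogen, and each is flanked by a carbonyl carbon of the ring.

What comes of it? The product `N#C[C:5]1=[N:2][O:8][C@:7]2(Br)C(=O)C=CC(=O)[C@H:4]12` has a new five-membered ring joined to the six-membered one along C4-C7, with the bromine kept on C7 beside the oxygen O8.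

What does the saddle point look like? There the reacting atoms C5, N2, O8, C7 and C4 form a ring of five atoms. This structure, and the minima on both sides of it, were optimised at B3LYP-D3(BJ)/def2-SVP in the gas phase; every other level named below is a single point on those structures.

How high is the barrier at the level of the geometries, and what does the step give back? As a convention, energies are given in electronic energy at B3LYP-D3(BJ)/def2-SVP in the gas phase, unless something else is named, and a barrier is counted from the separated molecules. The climb to the saddle point comes out as a 9.8 kcal/mol barrier in electronic energy above the separated molecules at B3LYP-D3(BJ)/def2-SVP in the gas phase. Across the whole step the calculation finds a reaction energy of -30.3 kcal/mol in electronic energy between the separate, relaxed molecules of the two sides at B3LYP-D3(BJ)/def2-SVP in the gas phase.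

What is found once the dispersion term is left off and another small basis set is taken? The result is a 16.7 kcal/mol barrier in electronic energy above the separated molecules at B3LYP/6-31G(d)//B3LYP-D3(BJ)/def2-SVP in the gas phase, along with a reaction energy of -26.7 kcal/mol in electronic energy between the separate, relaxed molecules of the two sides at B3LYP/6-31G(d)//B3LYP-D3(BJ)/def2-SVP in the gas phase. As for the shift, in electronic energy in the gas phase, the change from B3LYP-D3(BJ)/def2-SVP to B3LYP/6-31G(d)//B3LYP-D3(BJ)/def2-SVP raises the barrier, counted from the separated molecules, by 6.8 kcal/mol.

What does the next family of levels say, beginning with the basis set of the geometries? Here the computed values are a 13.5 kcal/mol barrier in electronic energy above the separated molecules at ωB97X-D/def2-SVP//B3LYP-D3(BJ)/def2-SVP in the gas phase and a reaction energy of -37.9 kcal/mol in electronic energy between the separate, relaxed molecules of the two sides at ωB97X-D/def2-SVP//B3LYP-D3(BJ)/def2-SVP in the gas phase. In electronic energy in the gas phase, the change from B3LYP-D3(BJ)/def2-SVP to ωB97X-D/def2-SVP//B3LYP-D3(BJ)/def2-SVP raises the barrier, counted from the separated molecules, by 3.7 kcal/mol.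

And with the triple-zeta basis set? The single points yield a 16.5 kcal/mol barrier in electronic energy above the separated molecules at ωB97X-D/def2-TZVP//B3LYP-D3(BJ)/def2-SVP in the gas phase and a reaction energy of -34.2 kcal/mol in electronic energy between the separate, relaxed molecules of the two sides at ωB97X-D/def2-TZVP//B3LYP-D3(BJ)/def2-SVP in the gas phase. Against the level of the geometries, in electronic energy in the gas phase, the change from B3LYP-D3(BJ)/def2-SVP to ωB97X-D/def2-TZVP//B3LYP-D3(BJ)/def2-SVP raises the barrier, counted from the separated molecules, by 6.7 kcal/mol.

One level remains. What does it give for the same structures? It returns a 13.4 kcal/mol barrier in electronic energy above the separated molecules at ωB97M-V/def2-TZVP//B3LYP-D3(BJ)/def2-SVP in the gas phase, with a reaction energy of -41.3 kcal/mol in electronic energy between the separate, relaxed molecules of the two sides at ωB97M-V/def2-TZVP//B3LYP-D3(BJ)/def2-SVP in the gas phase. In electronic energy in the gas phase, the change from B3LYP-D3(BJ)/def2-SVP to ωB97M-V/def2-TZVP//B3LYP-D3(BJ)/def2-SVP raises the barrier, counted from the separated molecules, by 3.6 kcal/mol.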